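The task is to follow the step `C[N+:7](C)([CH2:9][CH3:5])[CH-:3][c:6]1c(F)c(F)c(F)c(F)c1F>>[CH2:5]=[CH2:9].C[N:7](C)[CH2:3][c:6]1c(F)c(F)c(F)c(F)c1F` along its path from the reactant end to the product end, and to say how its bonds change on the way.

The bond H5-C3 has to be made, and the bonds H5-C5 and C9-N7 have to be broken. In the reactant `[CH3:5][CH2:9][N+:7](C)(C)[CH-:3][c:6]1c(F)c(F)c(F)c(F)c1F`, N7 carries the formal positive charge and bears two methyl groups, the carbon C3 and an ethyl group. C9 is the carbon of that ethyl group bonded to N7, and C5 is its methyl carbon, which holds H5. C3 carries the formal negative charge, one hydrogen of its own and the ring carbon C6 of a benzene ring with five fluorine atoms on its other carbons. H5 has to pass from C5 to C3, and the chain C3, N7, C9, C5 joins these two carbons. On the product side, C5-C9 rises to a double bond in the alkene `[CH2:5]=[CH2:9]`, while N7, C3 and H5 stand in the amine `C[N:7](C)[CH2:3][c:6]1c(F)c(F)c(F)c(F)c1F`, whose C3 holds two hydrogens and whose N7 carries no formal charge. The step drawn here, read from left to right, is an alpha',beta elimination of a free ammonium ylide over five centres, the ylide carbon taking the beta hydrogen, giving an alkene and a tertiary amine.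

Two conventions apply to the path. By bond order is meant the Wiberg bond order in the IAO basis. Barriers are counted from the minimum at the reactant end of the path; unless something else is named they are given in electronic energy, in the gas phase, at B3LYP-D3(BJ)/def2-SVP.

The bonds to look at are H5-C3, H5-C5 and C9-N7: 26% into the stretch of the path in which the bonds change, the electronic energy at B3LYP-D3(BJ)/def2-SVP in the gas phase stands at 10.5 kcal/mol above the minimum at the reactant end of the path; H5-C3 is 1.98 Å long (bond order 0.10), H5-C5 is 1.14 Å long (0.83), C9-N7 is 1.93 Å long (0.57).

Where does the transition state lie? The transition state comes at 48% of the stretch of the path in which the bonds change. The calculation finds for the step a 12.6 kcal/mol barrier in electronic energy above the minimum at the reactant end of the path at B3LYP-D3(BJ)/def2-SVP in the gas phase. Right beside it stands a 20.6 kcal/mol barrier in electronic energy above the minimum at the reactant end of the path at ωB97M-V/def2-TZVP//B3LYP-D3(BJ)/def2-SVP in the gas phase.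

How far have the three bonds changed at the transition state? The three forming and breaking bonds have made 41% of their change in bond order at the transition state, on average: by that measure (under 40% early, over 60% late) it is central; where it lies on the way, in per cent of the stretch, is another measure.

Do H5-C5 and H5-C3 change together, and where does C9-N7 stand against H5-C5? Along the path H5-C5 and H5-C3 change together, and along the path H5-C5 lags behind C9-N7.

At which point of the stretch does each bond reach half of its change? C9-N7 reaches half of its change at 37% of the stretch of the path in which the bonds change, H5-C3 reaches half of its change at 54% of that stretch, and H5-C5 reaches half of its change at 54% of that stretch.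

The atoms to look at next are H5, between C5 and C3, and N7, on C9: 75% into the stretch of the path in which the bonds change, the electronic energy at B3LYP-D3(BJ)/def2-SVP in the gas phase stands at 6.3 kcal/mol below the minimum at the reactant end of the path; H5-C3 is 1.12 Å long (bond order 0.84), H5-C5 is 1.90 Å long (0.07), C9-N7 is 2.34 Å long (0.11). At 75% of that stretch the path is not yet at its end: the energy there lies 18.7 kcal/mol above the minimum at the product end of the path. The step has a -25.0 kcal/mol reaction energy in electronic energy between the minima at the two ends of the path at B3LYP-D3(BJ)/def2-SVP in the gas phase.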